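Exam question: in the step `CC(C)O[C:4]1=[C:5](C)[CH2:1][S@:2](=O)[O:8][CH2:6]1>>CC(C)O[C:4]([C:5](C)=[CH2:1])=[CH2:6].O=[S:2]=[O:8]`, how do C1-S2 and C6-O8 come apart, and at what cost in energy?

The step drawn here, read from left to right, is a retro-hetero-Diels-Alder loss of sulfur dioxide from a sultine to a diene.

The reactant ring has six atoms: C1, S2, O8, C6, C4 and C5. An isopropoxy group stands on C4 and a methyl group on C5, and S2 also carries an oxygen outside the ring. C1-S2 and C6-O8 break. Sulfur leaves with both of its oxygens as `O=[S:2]=[O:8]`, and the four ring carbons remain as the diene `[CH2:1]=[C:5](C)[C:4](=[CH2:6])OC(C)C`. C5-C4 drops to a single bond, while C1-C5 and C4-C6 rise to double bonds. O8-S2 rises to a double bond as well.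

Two questions are open. Do the two breaking bonds part in one movement, and where on the path does the saddle point lie?

Start with the distances. The reactant has a C1-S2 distance of 1.90 Å at the reactant end of the path and a C6-O8 distance of 1.44 Å. The optimised saddle point has 2.27 Å for C1-S2 and 1.93 Å for C6-O8 at the transition state.

How far has each bond come? Here, the charges are IAO charges and the bond orders are of Wiberg's kind, in the IAO basis, at B3LYP-D3(BJ)/def2-SVP. In these terms, the bond order of C1-S2 at the transition state, 0.44, and that of C6-O8, 0.43, are about the same. On average the two breaking bonds stand at 51% of their change in bond order at the transition state, and the saddle point is central. Along the path C6-O8 and C1-S2 change together, and along the path the bonds change in one stage.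

What happens at O8 as it parts from C6? This atom carries -0.55 e on O8 at the reactant end of the path and then -0.67 e on O8 at the transition state.

That leaves the cost of the step. In what comes next, unless something else is named, an energy here is a free energy (low modes after Grimme, 1 M) at ωB97M-V/def2-TZVP on geometries from B3LYP-D3(BJ)/def2-SVP in the gas phase and a barrier is counted from the reactant at its lowest located minimum. The path computed for this step runs through the exo saddle point. The calculation puts the climb at a barrier of 23.6 kcal/mol in free energy (low modes after Grimme, 1 M) above the reactant at its lowest located minimum at ωB97M-V/def2-TZVP//B3LYP-D3(BJ)/def2-SVP in the gas phase. Where does the step end? It closes with a reaction energy that comes to -8.3 kcal/mol in free energy (low modes after Grimme, 1 M) between the separate, relaxed molecules of the two sides at ωB97M-V/def2-TZVP//B3LYP-D3(BJ)/def2-SVP in the gas phase.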